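In `C[C:2](C)([C:7](N)=[O:1])[NH:8]N` the carbon C2 carries two methyl groups, the hydrazine nitrogen N8 and the amide carbon C7. C7 in turn holds an amino group and the carbonyl oxygen O1, and N8 bears one hydrogen and a terminal amino group. The product `C[C:2]1(C)[O:1][C:7]1(N)[NH:8]N` is drawn with a three-membered ring made of C2, O1 and C7, and in it the hydrazinyl group stands on C7 beside the amino group that was there from the start.

Reading one drawing against the other gives the list of changes. The bond C2-N8 breaks. The bond N8-C7 forms, so the hydrazinyl group moves from one carbon to its neighbour. The bond C2-O1 forms, which closes the small ring of the product, and C7-O1 drops to a single bond. The link between C2 and C7 is drawn the same on both sides. At the saddle point the reacting atoms C2, N8, C7 and O1 form a ring of four atoms.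

The saddle point and the minima on both sides of it were optimised at B3LYP-D3(BJ)/def2-SVP in the gas phase; each further level enters as a single point on those structures. Two questions are then open for this one case. How high is the climb to this saddle point? And by how much does the number differ when another level is applied to the same set of structures?

On the convention for the energies, what follows is electronic energy at B3LYP-D3(BJ)/def2-SVP in the gas phase wherever nothing else is named, with each barrier counted from the minimum at the reactant end of the path.

The shifts come before the barriers themselves. For the level that keeps everything except the dispersion term in its name, set against B3LYP-D3(BJ)/def2-SVP, B3LYP/def2-SVP//B3LYP-D3(BJ)/def2-SVP moves the barrier, counted from the minimum at the reactant end of the path, by 0.7 kcal/mol, which counts as about the same, both in electronic energy in the gas phase. For the remaining level, set against B3LYP-D3(BJ)/def2-SVP, M06-2X/def2-TZVP//B3LYP-D3(BJ)/def2-SVP raises the barrier, counted from the minimum at the reactant end of the path, by 5.2 kcal/mol, both in electronic energy in the gas phase.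

The absolute values come next, in the same order of levels. At the geometry's own level the step has a barrier of 75.4 kcal/mol in electronic energy above the minimum at the reactant end of the path at B3LYP-D3(BJ)/def2-SVP in the gas phase. The single point that comes next in the order yields a barrier of 74.7 kcal/mol in electronic energy above the minimum at the reactant end of the path at B3LYP/def2-SVP//B3LYP-D3(BJ)/def2-SVP in the gas phase. The remaining single point assigns to the step a barrier of 80.6 kcal/mol in electronic energy above the minimum at the reactant end of the path at M06-2X/def2-TZVP//B3LYP-D3(BJ)/def2-SVP in the gas phase.

The reaction energies, from the reactant minimum to the ring-closed product, are a separate matter. The optimised structures give a reaction energy in electronic energy between the minima at the two ends of the path at B3LYP-D3(BJ)/def2-SVP in the gas phase that comes to 34.7 kcal/mol. Next in the order stands a reaction energy in electronic energy between the minima at the two ends of the path at B3LYP/def2-SVP//B3LYP-D3(BJ)/def2-SVP in the gas phase that comes to 33.2 kcal/mol. The series closes with a reaction energy in electronic energy between the minima at the two ends of the path at M06-2X/def2-TZVP//B3LYP-D3(BJ)/def2-SVP in the gas phase that comes to 31.3 kcal/mol.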